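In `[H]/N=[CH:6]/[C:7](=[O:4])[NH:8]N` a carbonyl group lies among the reacting atoms: C7 carries O4 by a double bond and has C6 and N8 as its two further neighbours. C6 is the carbon of an imine group; it bears one hydrogen and a double bond to a nitrogen that carries a hydrogen of its own. N8 bears one hydrogen and an amino group. The reaction as drawn is `[H]/N=[CH:6]/[C:7](=[O:4])[NH:8]N>>[O+:4]#[C-:7].[H]/N=[CH:6]/[NH:8]N`. In this step a carbon-nitrogen bond forms, a carbon-carbon bond breaks, a carbon-nitrogen bond breaks and a carbon-oxygen double bond becomes a triple bond; the steps of its class, steps that start from one molecule, taken from a public data set and computed anew, all share this pattern of bonds between the same elements. The class takes in which changing bonds share an atom and leaves out all else in a structure; in size the members go up to 10 non-hydrogen atoms. Three of the four changing bonds end at C7: C7-C6 breaks, N8-C7 breaks and C7-O4 rises to a triple bond. The fourth change, N8-C6 forms, joins the two atoms that are both neighbours of C7 in the reactant. At the saddle point C6, C7 and N8 form a three-membered ring, and O4 lies outside it. The step yields two molecules. One is carbon monoxide, `[C-:7]#[O+:4]`, drawn with a formal negative charge on C7 and a formal positive charge on O4. The other, `[H]/N=[CH:6]/[NH:8]N`, holds the new bond: C6 now bears the imine nitrogen, its hydrogen and N8, while N8 bears C6, its hydrogen and the amino group. The two barriers told here count from the minimum at the reactant end of the path; in this class one molecule passes through the saddle point; all at B3LYP-D3(BJ)/def2-SVP, geometries and harmonic frequencies too, as an ideal gas at 298.15 K and 1 atm. To reach a free energy of activation the electronic barrier is corrected for zero-point energy, for thermal enthalpy and, through minus the temperature times its change, for entropy. A correction of -2.4 kcal/mol leads from this step's barrier of 86.3 kcal/mol in electronic energy to 83.9 kcal/mol in free energy. Four in five of 61 counted steps of the class show a correction from -3.4 kcal/mol to -1.4 kcal/mol, median -2.4 kcal/mol; this step's correction lies inside that range. On a further step of the class take 2.4 kcal/mol off the electronic barrier and keep a margin of 1.0 kcal/mol: that held in at least four of five counted steps. 86.3 kcal/mol less 2.4 kcal/mol leaves 83.9 kcal/mol; computed: 83.9 kcal/mol; the gap, 0.0 kcal/mol, lies inside the margin.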